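Exam question: for the step `CC(C)(C)/[CH:8]=[CH:2]/[CH2:1][B:3](C)C>>CC(C)(C)[C@@H:8]([B:3](C)C)[CH:2]=[CH2:1]`, which bonds change, what happens along the path, and how high is the barrier?

In `C[B:3](C)[CH2:1]/[CH:2]=[CH:8]/C(C)(C)C`, C1 is a methylene carbon that bears B3, and B3 carries two methyl groups besides. C2 is the neighbour of C1 and is joined by a double bond to C8. C8 bears one hydrogen and a tert-butyl group. In `[CH2:1]=[CH:2][C@H:8]([B:3](C)C)C(C)(C)C`, B3 with its two methyl groups stands on C8, right beside the tert-butyl group, and C1 is a terminal methylene carbon. So the B3-C8 bond forms and the B3-C1 bond breaks, while C1-C2 rises to a double bond and C2-C8 drops to a single bond. C2 keeps its bonds to C1 and C8 on both sides of the arrow, and only their drawn orders differ. The step drawn here, read from left to right, is a 1,3-borotropic shift of an allylboron compound.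

From the structures alone, one would expect B3 to use its empty orbital to bridge the allyl unit. The forecaster reasoned that this orbital would allow a single transition state with the forming and breaking bonds coupled. It reasoned that the two bonds at boron would therefore change together, and that the path would run in one smooth stage. The forecaster expected the tert-butyl group on C8 to make the step endothermic, and it judged that the transition state should lie late for that reason. The same group was thought to add to the barrier that the unsubstituted system would need.

Now to the calculation. Unless something else is named, an energy here is an electronic energy at B3LYP-D3(BJ)/def2-SVP in the gas phase, and a barrier is counted from the minimum at the reactant end of the path. By bond order is meant the Wiberg bond order in the IAO basis, by charge the IAO charge.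

Following B3 between C8 and C1, we find that at 24% of the stretch of the path in which the bonds change the electronic energy at B3LYP-D3(BJ)/def2-SVP in the gas phase is 6.5 kcal/mol above the minimum at the reactant end of the path, with B3-C8 at 2.41 Å (bond order 0.20), B3-C1 at 1.60 Å (0.91). As for the shape of the path, the blind forecast that the path would run in one stage holds: the path has a single stage.

Where does the transition state lie? The transition state comes at 59% of the stretch of the path in which the bonds change. The blind forecast that the transition state would be late does not hold: the two forming and breaking bonds have made 59% of their change in bond order at the transition state, on average: by that measure (under 40% early, over 60% late) it is central; where it lies on the way, in per cent of the stretch, is another measure.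

How do B3-C8 and B3-C1 compare along the stretch? B3-C8 reaches half of its change at 50% of the stretch of the path in which the bonds change, and B3-C1 reaches half of its change at 59% of that stretch. At the transition state, B3-C1 is less advanced than B3-C8. Regarding the sequence of the two bonds, the blind forecast that the two bonds would change together along the path has the numbers leaning against it: they put B3-C8 ahead of B3-C1, though not by enough on every measure for a firm call.

How high is the pass that B3 has to cross? The calculation arrives at a barrier of 13.1 kcal/mol in electronic energy above the minimum at the reactant end of the path at ωB97M-V/def2-TZVP//B3LYP-D3(BJ)/def2-SVP in the gas phase. The path itself has a barrier of 15.8 kcal/mol in electronic energy above the minimum at the reactant end of the path at B3LYP-D3(BJ)/def2-SVP in the gas phase. The blind forecast of 15.0 kcal/mol for the barrier in electronic energy above the minimum at the reactant end of the path at B3LYP-D3(BJ)/def2-SVP in the gas phase was 0.8 kcal/mol too low, which counts as a hit.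

Looking again at B3-C8 and B3-C1, we find that at 100% of the stretch of the path in which the bonds change the electronic energy at B3LYP-D3(BJ)/def2-SVP in the gas phase is 7.2 kcal/mol above the minimum at the reactant end of the path, with B3-C8 at 1.60 Å (bond order 0.93), B3-C1 at 2.77 Å (0.11). At 100% of that stretch the path is not yet at its end: the energy there lies 2.6 kcal/mol above the minimum at the product end of the path. The step has a 4.6 kcal/mol reaction energy in electronic energy between the minima at the two ends of the path at B3LYP-D3(BJ)/def2-SVP in the gas phase.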